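`Cl[C:8]#[N+:7][N-:1]c1ccccc1.Clc1ccc([C:9]#[CH:2])cc1`

Start with the ring of five atoms in which the bonds change, C8, N7, N1, C9 and C2, and read them off the 4-chlorophenyl member: `Cl[C:8]#[N+:7][N-:1]c1ccccc1.Clc1ccc([C:9]#[CH:2])cc1>>Clc1ccc(-[c:9]2[n:1](-c3ccccc3)[n:7][c:8](Cl)[cH:2]2)cc1`. What happens in that ring? Two bonds form, C8-C2 and N1-C9, and they close it, with N7 and N1 as neighbours in the product, `Clc1ccc(-c2cc(Cl)nn2-c2ccccc2)cc1`.

One partner is the same in all five members, `Cl[C:8]#[N+:7][N-:1]c1ccccc1`. You can see a chain of C8, N7 and N1, with chlorine on C8, a phenyl ring on N1, a formal plus on N7 and a formal minus on N1. The other partner brings C9 and C2, joined by a triple bond, and C2 carries a hydrogen.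

So what differs? Only the group on C9. That carbon takes up N1, and in the product the group stands beside the nitrogen with the phenyl ring.

You can sort the groups by eye. Three are six-membered rings joined to C9 through a ring carbon: `[CH:2]#[C:9]c1ccc(Cl)cc1`, `[CH:2]#[C:9]c1ccccc1F` and `[CH:2]#[C:9]c1ccncc1`. The 4-chlorophenyl group has chlorine on the ring carbon opposite the attachment point, and the 4-pyridyl group has a ring nitrogen at that same place. The 2-fluorophenyl group has fluorine on a ring carbon right beside the attachment point. The 2-furyl group, in `[CH:2]#[C:9]c1ccco1`, is a five-membered ring with its oxygen beside the attachment point. The dimethoxymethyl group, in `[CH:2]#[C:9]C(OC)OC`, is the open one: a single carbon on C9 bearing a hydrogen and two methoxy groups.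

How high is the climb for each group? Energies come next, and with them the convention: energies are given in electronic energy at ωB97M-V/def2-TZVP//B3LYP-D3(BJ)/def2-SVP in the gas phase, unless something else is named, and a barrier is counted from the separated molecules.

Take a ring group and the open group side by side: the barrier in electronic energy above the separated molecules at ωB97M-V/def2-TZVP//B3LYP-D3(BJ)/def2-SVP in the gas phase for the 4-chlorophenyl member, 2.7 kcal/mol, and that for the dimethoxymethyl member, 2.9 kcal/mol, are about the same. Now the five-membered ring and the fluorinated ring: the barrier in electronic energy above the separated molecules at ωB97M-V/def2-TZVP//B3LYP-D3(BJ)/def2-SVP in the gas phase for the 2-furyl member, 3.7 kcal/mol, is higher than that for the 2-fluorophenyl member, 2.0 kcal/mol. That leaves one member, and the calculation finds a barrier for the 4-pyridyl member of 1.7 kcal/mol in electronic energy above the separated molecules at ωB97M-V/def2-TZVP//B3LYP-D3(BJ)/def2-SVP in the gas phase. Across all five members you have a range of 2.0 kcal/mol between the lowest and the highest value of the barrier in electronic energy above the separated molecules at ωB97M-V/def2-TZVP//B3LYP-D3(BJ)/def2-SVP in the gas phase in the series.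

What else changes from group to group? Try the reaction energy. The members line up in rising order of the reaction energy in electronic energy between the separate, relaxed molecules of the two sides at ωB97M-V/def2-TZVP//B3LYP-D3(BJ)/def2-SVP in the gas phase: the dimethoxymethyl member, -118.6 kcal/mol; the 2-fluorophenyl member, -116.6 kcal/mol, and the 2-furyl member, -116.5 kcal/mol, and the 4-pyridyl member, -116.2 kcal/mol, and the 4-chlorophenyl member, -116.1 kcal/mol, about the same.

Now look at the saddle point itself. How far has the ring closed there? You need one definition for that: the bond orders are of Wiberg's kind, in the IAO basis and the charges are IAO charges, at B3LYP-D3(BJ)/def2-SVP. Where the saddle point stands on the path is quickly told: the transition state is early in all five members. Take the open group and the ring with the nitrogen: the two forming bonds have made 12% of their change in bond order on average at the transition state of the dimethoxymethyl member, and the two forming bonds have made 11% of their change in bond order on average at the transition state of the 4-pyridyl member.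

What about the new bond at the carbon that bears the group? The members stand in rising order of the length of N1-C9 at the transition state: the dimethoxymethyl member, 2.59 Å; the 2-fluorophenyl member, 2.71 Å, and the 2-furyl member, 2.71 Å, about the same; the 4-pyridyl member, 2.77 Å; the 4-chlorophenyl member, 2.81 Å.

And how evenly do the two new bonds change? The calculation places the members in rising order of the synchronicity at the transition state: the 4-chlorophenyl member, 0.62, and the 4-pyridyl member, 0.63, and the 2-fluorophenyl member, 0.67, and the 2-furyl member, 0.67, about the same; the dimethoxymethyl member, 0.79.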